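Trust nothing but the drawing to begin with. The reaction as drawn is `c1coc(-[c:4]2nc[cH:2][n:1][n:8]2)n1.CC(C)(Br)[C:6]#[CH:7]>>CC(C)(Br)[c:6]1[cH:2]cn[c:4](-c2ncco2)[cH:7]1.[N:8]#[N:1]`. In the six-membered ring on the left, C4 carries the oxazole ring and stands between N8 and an unlabelled ring nitrogen, while C2 carries a hydrogen and stands between N1 and an unlabelled ring carbon. N1 and N8 are bonded to each other. In the alkyne, C6 carries a carbon with two methyl groups and a bromine, and C7 carries a hydrogen. Two bonds form, C2-C6 and C4-C7. Two break, C2-N1 and N8-C4. On the right, N1 and N8 have left the ring as dinitrogen, and the new six-membered ring holds C2, C6, C7 and C4 with the unlabelled nitrogen and carbon. The oxazole ring stays on C4, and the carbon with the bromine stays on C6.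

As drawn, from left to right, this step is a Diels-Alder reaction of a triazine or pyridazine with an alkyne in which dinitrogen leaves in the same kinetic step. From the saddle point the path followed at this level leads down to the aromatic ring and dinitrogen and passes the bicyclic adduct's geometry without stopping at a minimum.

A sceptic wants distances and energies, and the terms for them come next. Throughout, the level is B3LYP-D3(BJ)/def2-SVP in the gas phase, the energies are given in electronic energy and a barrier is counted from the complex of the two partners, unless something else is named. Likewise, by bond order is meant the Wiberg bond order in the IAO basis, by charge the IAO charge.

Start at C2 and C4, the ring carbons that take the new bonds. What do C2-C6 and C4-C7 measure near the start of the stretch in which they change, and what do C2-N1 and N8-C4 measure there? 2% of the way along the stretch of the path in which the bonds change, the electronic energy at B3LYP-D3(BJ)/def2-SVP in the gas phase lies 20.6 kcal/mol above the complex of the two partners; C2-C6 measures 2.49 Å (bond order 0.10), C4-C7 measures 2.43 Å (0.11), C2-N1 measures 1.34 Å (1.42), N8-C4 measures 1.35 Å (1.35).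

Turn to the saddle point. Where along the stretch does it lie? The transition state comes at 16% of the stretch of the path in which the bonds change. How high does it stand? The calculation finds a barrier that comes to 27.0 kcal/mol above the complex of the two partners, in electronic energy at B3LYP-D3(BJ)/def2-SVP in the gas phase. Beside it stands a barrier that comes to 26.4 kcal/mol above the complex of the two partners, in electronic energy at ωB97M-V/def2-TZVP//B3LYP-D3(BJ)/def2-SVP in the gas phase. Is this transition state early or late? Judged by how far the bond changes have come at the transition state, 20% on average (under 40% early, over 60% late), the transition state is early; the per cent of the stretch says where it lies on the way, which is another measure.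

C2 and C4 are the next atoms to press. Do C2-C6 and C4-C7 form one after the other, or together? Along the path C4-C7 and C2-C6 change together. Where exactly does each reach the midpoint of its change? C2-C6 reaches half of its change at 28% of the stretch of the path in which the bonds change, and C4-C7 reaches half of its change at 27% of that stretch.

Now the bonds that break. Does C2-N1 keep pace with C2-C6? Along the path C2-N1 lags behind C2-C6. Does N8-C4 keep pace with C4-C7? Along the path N8-C4 lags behind C4-C7. And how do N8-C4 and C2-N1 stand against each other at the transition state? N8-C4 and C2-N1 are about equally far along at the transition state. The path runs in two stages through a single transition state, with no minimum between them.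

N1 and N8 are the atoms left to check. What do C2-C6, C4-C7, C2-N1 and N8-C4 measure at the midpoint of the stretch? 50% of the way along the stretch of the path in which the bonds change, the electronic energy at B3LYP-D3(BJ)/def2-SVP in the gas phase lies 18.8 kcal/mol below the complex of the two partners; C2-C6 measures 1.52 Å (bond order 0.99), C4-C7 measures 1.54 Å (0.99), C2-N1 measures 1.55 Å (0.87), N8-C4 measures 1.60 Å (0.81). At 50% of that stretch the path is not yet at its end: the energy there lies 79.2 kcal/mol above the minimum at the product end of the path. The calculation gives a reaction energy that comes to -98.0 kcal/mol between the minima at the two ends of the path, in electronic energy at B3LYP-D3(BJ)/def2-SVP in the gas phase.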